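In the ring partner `C[C:7]1=[CH:8][CH:2]=[CH:6]CC1`, a methyl group sits on C7, C6 carries hydrogen, and a ring methylene group stands next to each of these two atoms. In `CC(=O)[C:3]#[CH:9]`, an acetyl group sits on C3, while C9 carries hydrogen. The step as drawn is `C[C:7]1=[CH:8][CH:2]=[CH:6]CC1.CC(=O)[C:3]#[CH:9]>>CC(=O)[C:3]1=[CH:9][C@:7]2(C)CC[C@H:6]1[CH:2]=[CH:8]2`. Two new bonds form: C7-C9 forms and C6-C3 forms. C7-C8 drops to a single bond, C2-C6 drops to a single bond, C8-C2 rises to a double bond, and C9-C3 ends as a double bond.

The step drawn here, read from left to right, is a Diels-Alder reaction with an alkyne as the dienophile.

Turning an acyl group about its bond to the alkyne carbon can give more than one saddle point, and only one of them is given here, so its barrier is not shown to be the lowest; in a check of twelve reactions of ester and ketone alkynes (b3lyp-d3bj with def2-svp, three starts each, one group turned) two or three were found, the next about as high as the lowest on ten.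

The forecaster reasoned that the acetyl group would lower the empty orbital of the alkyne and that the methyl group would raise the filled orbital of the diene. The forecaster expected the alkyne to be a weaker partner than an alkene of the same substitution. The forecaster reasoned that the transition state would require bending the linear alkyne. The barrier should then sit somewhat above that of a strongly activated alkene. The forecaster reasoned that two new single bonds would replace one pi bond of the alkyne and one of the diene. It expected additional gain from the second pi bond of the alkyne becoming a normal alkene pi bond. The bridged product should give back a portion of that gain.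

What follows is electronic energy at ωB97M-V/def2-TZVP on geometries from B3LYP-D3(BJ)/def2-SVP in the gas phase, with each barrier counted from the separated molecules, wherever nothing else is named. The calculation finds a 17.0 kcal/mol barrier at ωB97M-V/def2-TZVP//B3LYP-D3(BJ)/def2-SVP in the gas phase, in electronic energy, above the separated molecules. The blind forecast of 20.0 kcal/mol for the barrier in electronic energy above the separated molecules at ωB97M-V/def2-TZVP//B3LYP-D3(BJ)/def2-SVP in the gas phase was 3.0 kcal/mol too high.

Zero-point energy comes first and yields an 18.3 kcal/mol barrier at ωB97M-V/def2-TZVP//B3LYP-D3(BJ)/def2-SVP in the gas phase, in electronic energy with zero-point energy, above the separated molecules. The enthalpy of activation is the heat content of the saddle point minus that of the separated molecules, with zero-point and thermal motion counted in. Enthalpy then gives a 17.7 kcal/mol barrier at ωB97M-V/def2-TZVP//B3LYP-D3(BJ)/def2-SVP in the gas phase, in enthalpy, above the separated molecules. On the geometry's own level, going from electronic energy to enthalpy at B3LYP-D3(BJ)/def2-SVP in the gas phase moves the barrier, counted from the separated molecules, by 0.7 kcal/mol: the two values count as about the same. The step to free energy arrives at a 31.2 kcal/mol barrier at ωB97M-V/def2-TZVP//B3LYP-D3(BJ)/def2-SVP in the gas phase, in free energy (harmonic, 1 atm), above the separated molecules. The treatment of the low modes gives a 31.9 kcal/mol barrier at ωB97M-V/def2-TZVP//B3LYP-D3(BJ)/def2-SVP in the gas phase, in free energy (low modes after Grimme, 1 atm), above the separated molecules. A change of standard state gives a 29.3 kcal/mol barrier at ωB97M-V/def2-TZVP//B3LYP-D3(BJ)/def2-SVP in the gas phase, in free energy (harmonic, 1 M), above the separated molecules. With both changes in place comes a 30.0 kcal/mol barrier at ωB97M-V/def2-TZVP//B3LYP-D3(BJ)/def2-SVP in the gas phase, in free energy (low modes after Grimme, 1 M), above the separated molecules.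

The method itself is the next thing to vary: level after level on the same structures (the saddle point and the minima on both sides, from B3LYP-D3(BJ)/def2-SVP), the barrier in electronic energy above the separated molecules in the gas phase reads 9.9 kcal/mol at B3LYP-D3(BJ)/def2-SVP, 13.3 kcal/mol at B3LYP-D3(BJ)/def2-TZVP, 15.1 kcal/mol at M06-2X/6-311+G(d,p), 18.4 kcal/mol at ωB97X-D/def2-TZVP and 17.0 kcal/mol at ωB97M-V/def2-TZVP. Taken against the geometry's own level, in electronic energy in the gas phase, the change from B3LYP-D3(BJ)/def2-SVP to B3LYP-D3(BJ)/def2-TZVP//B3LYP-D3(BJ)/def2-SVP raises the barrier, counted from the separated molecules, by 3.4 kcal/mol. In the same comparison, in electronic energy in the gas phase, the change from B3LYP-D3(BJ)/def2-SVP to M06-2X/6-311+G(d,p)//B3LYP-D3(BJ)/def2-SVP raises the barrier, counted from the separated molecules, by 5.2 kcal/mol. The remaining entry of that comparison is the range-separated functional: in electronic energy in the gas phase, the change from B3LYP-D3(BJ)/def2-SVP to ωB97X-D/def2-TZVP//B3LYP-D3(BJ)/def2-SVP raises the barrier, counted from the separated molecules, by 8.5 kcal/mol.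

Continuum solvent comes last, and here at B3LYP-D3(BJ)/def2-SVP, in electronic energy, a conductor-like polarizable continuum model of acetonitrile in place of the gas phase moves the barrier, counted from the separated molecules, by 0.5 kcal/mol: the two values count as about the same. For the second model of that solvent, at B3LYP-D3(BJ)/def2-SVP, in electronic energy, the SMD (solvation model based on density) continuum model of acetonitrile in place of the gas phase raises the barrier, counted from the separated molecules, by 1.3 kcal/mol. For the other solvent, at B3LYP-D3(BJ)/def2-SVP, in electronic energy, a conductor-like polarizable continuum model of toluene in place of the gas phase moves the barrier, counted from the separated molecules, by 0.3 kcal/mol: the two values count as about the same. Its second model completes the comparison: at B3LYP-D3(BJ)/def2-SVP, in electronic energy, the SMD (solvation model based on density) continuum model of toluene in place of the gas phase raises the barrier, counted from the separated molecules, by 1.4 kcal/mol.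

The step leads to a reaction energy of -50.0 kcal/mol at B3LYP-D3(BJ)/def2-SVP in the gas phase, in electronic energy, between the minima at the two ends of the path. The path also shows a reaction energy of -51.9 kcal/mol at ωB97M-V/def2-TZVP//B3LYP-D3(BJ)/def2-SVP in the gas phase, in electronic energy, between the minima at the two ends of the path. The separated molecules give a reaction energy of -56.2 kcal/mol at ωB97M-V/def2-TZVP//B3LYP-D3(BJ)/def2-SVP in the gas phase, in electronic energy, between the separate, relaxed molecules of the two sides. The blind forecast of -46.0 kcal/mol for the reaction energy in electronic energy between the separate, relaxed molecules of the two sides at ωB97M-V/def2-TZVP//B3LYP-D3(BJ)/def2-SVP in the gas phase was 10.2 kcal/mol too high.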